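The dipole `C[N+:7](=[CH2:6])[CH2-:8]` has nitrogen N7 at its centre, carrying a methyl group, and its two ends C6 and C8 are bare methylene carbons. As drawn, N7 bears a formal positive charge and C8 a formal negative one. The alkene `C[C:9](C1OCCO1)=[CH2:5]` has two unlike ends. C5 is a plain methylene, while C9 bears a methyl group and a five-membered ring that holds two oxygen atoms.

Which bonds change? The reaction as drawn is `C[N+:7](=[CH2:6])[CH2-:8].C[C:9](C1OCCO1)=[CH2:5]>>C[N:7]1[CH2:6][CH2:5][C@:9](C)(C2OCCO2)[CH2:8]1`. C6-C5 forms and C8-C9 forms, and the atoms N7, C6, C5, C9 and C8 make up the five-membered ring of `C[N:7]1[CH2:6][CH2:5][C@:9](C)(C2OCCO2)[CH2:8]1`. C6-N7 drops to a single bond and C5-C9 drops to a single bond. In the product C9 has four carbon neighbours: C5, C8, its methyl group and the ring carbon between the two oxygen atoms.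

By what do the two paths differ, if the bonds are alike? Both make C6-C5 and C8-C9 and both lead to the same drawn product. They go by two names, endo and exo. The names refer to the methyl group on C9 and its place relative to N7, the middle atom of the dipole. On each path the reacting atoms form a ring of five atoms at the transition state.

What should separate the two, judging from the structures alone? The forecaster reasoned that the dipole would donate into the alkene. The forecaster argued that the saturated ring on C9 would offer no conjugated system to reward the endo arrangement. The forecaster expected that any difference would come mostly from the position of that ring. The forecaster expected that the exo path would have the lower barrier. The forecaster guessed a size for the gap as well.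

Unless the sentence names something else, read every energy as electronic energy at ωB97M-V/def2-TZVP on geometries from B3LYP-D3(BJ)/def2-SVP in the gas phase and every barrier as measured from the separated molecules. The blind forecast that the exo path would have the lower barrier holds: the barrier in electronic energy above the separated molecules at ωB97M-V/def2-TZVP//B3LYP-D3(BJ)/def2-SVP in the gas phase on the exo path, -2.3 kcal/mol, is lower than that on the endo path, -1.0 kcal/mol. On the size of the gap, the blind forecast of 1.3 kcal/mol for the gap by which the exo path would lie below the other, both barriers taken in electronic energy above the separated molecules at ωB97M-V/def2-TZVP//B3LYP-D3(BJ)/def2-SVP in the gas phase, came out exactly right, which counts as a hit.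

What do the two saddle points look like? The optimised exo structure has 2.48 Å for C6-C5 and 2.53 Å for C8-C9 at the exo transition state. The optimised endo structure has 2.50 Å for C6-C5 and 2.58 Å for C8-C9 at the endo transition state.

By bond order is meant the Wiberg bond order in the IAO basis, at B3LYP-D3(BJ)/def2-SVP. At the exo transition state, C6-C5 and C8-C9 are about equally far along, and C6-C5 and C8-C9 are about equally far along at the endo transition state. Where on the path do these structures stand? The transition state is early in both paths.

What does the comparison of the two barriers come to? The exo path is favoured over the endo path, of the paths computed. In numbers, the barrier in electronic energy above the separated molecules at ωB97M-V/def2-TZVP//B3LYP-D3(BJ)/def2-SVP in the gas phase of the endo path lies 1.3 kcal/mol above that of the exo path.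

Where do the two transition states part? The two paths are about the same in the C6-C5 distance, the mean share of their change in bond order that the two forming bonds have made and the synchronicity, all at the transition state. At C9, C8-C9 at the exo transition state, 2.53 Å, is shorter than that bond at the endo transition state, 2.58 Å.

And the products at the far end of each path? The reaction energy in electronic energy between the separate, relaxed molecules of the two sides at ωB97M-V/def2-TZVP//B3LYP-D3(BJ)/def2-SVP in the gas phase on the exo path, -75.5 kcal/mol, and that on the endo path, -75.5 kcal/mol, are about the same.

How do the barriers look at the level that supplied the geometries? The barrier in electronic energy above the separated molecules at B3LYP-D3(BJ)/def2-SVP in the gas phase on the endo path, -4.3 kcal/mol, is higher than that on the exo path, -6.5 kcal/mol.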